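The ring in which the bonds change belongs to the saddle point of `[N-:4]=[N+:2]=[O:9].C[C:8]#[C:6]c1ccoc1>>C[c:8]1[o:9][n:2][n:4][c:6]1-c1ccoc1`: there the reacting atoms O9, N2, N4, C6 and C8 form a ring of five atoms. Nitrous oxide, `[N-:4]=[N+:2]=[O:9]`, brings the chain N4, N2, O9, with N2 in the middle, and the alkyne, `C[C:8]#[C:6]c1ccoc1`, brings its triple bond between C8, which bears the methyl group, and C6, which bears the furan ring. Two bonds form: O9-C8 closes at one end of the chain and N4-C6 at the other. The drawn product, `C[c:8]1[o:9][n:2][n:4][c:6]1-c1ccoc1`, holds O9, N2, N4, C6 and C8 in one ring, with the methyl group still on C8 and the furan ring still on C6. The step drawn here, read from left to right, is a 1,3-dipolar cycloaddition of nitrous oxide to an alkyne.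

The saddle point and the minima on both sides were optimised at B3LYP-D3(BJ)/def2-SVP, and every other level here is a single point on those geometries. What does each single point do to the barrier, set against the geometry's own level? How high does the barrier stand at each level, and how large is the energy gap between the two sides of the step? The setting, unless another is named: electronic energy, B3LYP-D3(BJ)/def2-SVP, the gas phase, with a barrier measured from the separated molecules.

The shifts come before the barriers. The first single point changes the basis set and keeps the functional: set against B3LYP-D3(BJ)/def2-SVP, B3LYP-D3(BJ)/6-31G(d)//B3LYP-D3(BJ)/def2-SVP lowers the barrier, counted from the separated molecules, by 1.8 kcal/mol; both barriers are in electronic energy in the gas phase. The second keeps the basis set of the geometry's own level and changes the functional: set against B3LYP-D3(BJ)/def2-SVP, ωB97X-D/def2-SVP//B3LYP-D3(BJ)/def2-SVP raises the barrier, counted from the separated molecules, by 4.9 kcal/mol; both barriers are in electronic energy in the gas phase. The third keeps that second functional and changes the basis set as well: set against B3LYP-D3(BJ)/def2-SVP, ωB97X-D/def2-TZVP//B3LYP-D3(BJ)/def2-SVP raises the barrier, counted from the separated molecules, by 8.5 kcal/mol; both barriers are in electronic energy in the gas phase. The fourth changes the functional again on that same basis set: set against B3LYP-D3(BJ)/def2-SVP, ωB97M-V/def2-TZVP//B3LYP-D3(BJ)/def2-SVP raises the barrier, counted from the separated molecules, by 5.4 kcal/mol; both barriers are in electronic energy in the gas phase.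

With the shifts in hand, the barriers themselves can be read level by level, in the same order. The geometry's own level opens the series with a 23.6 kcal/mol barrier above the separated molecules, in electronic energy at B3LYP-D3(BJ)/def2-SVP in the gas phase. The first single point gives a 21.8 kcal/mol barrier above the separated molecules, in electronic energy at B3LYP-D3(BJ)/6-31G(d)//B3LYP-D3(BJ)/def2-SVP in the gas phase. For the second, the calculation has a 28.5 kcal/mol barrier above the separated molecules, in electronic energy at ωB97X-D/def2-SVP//B3LYP-D3(BJ)/def2-SVP in the gas phase. The third comes to a 32.1 kcal/mol barrier above the separated molecules, in electronic energy at ωB97X-D/def2-TZVP//B3LYP-D3(BJ)/def2-SVP in the gas phase. The fourth yields a 29.0 kcal/mol barrier above the separated molecules, in electronic energy at ωB97M-V/def2-TZVP//B3LYP-D3(BJ)/def2-SVP in the gas phase.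

The two sides of the step remain to be compared, as separate molecules, level by level in the same order. The geometry's own level gives a reaction energy of -44.0 kcal/mol between the separate, relaxed molecules of the two sides, in electronic energy at B3LYP-D3(BJ)/def2-SVP in the gas phase. From the first single point comes a reaction energy of -48.2 kcal/mol between the separate, relaxed molecules of the two sides, in electronic energy at B3LYP-D3(BJ)/6-31G(d)//B3LYP-D3(BJ)/def2-SVP in the gas phase. The second has a reaction energy of -47.7 kcal/mol between the separate, relaxed molecules of the two sides, in electronic energy at ωB97X-D/def2-SVP//B3LYP-D3(BJ)/def2-SVP in the gas phase. The third gives a reaction energy of -42.4 kcal/mol between the separate, relaxed molecules of the two sides, in electronic energy at ωB97X-D/def2-TZVP//B3LYP-D3(BJ)/def2-SVP in the gas phase. The fourth ends the series with a reaction energy of -45.4 kcal/mol between the separate, relaxed molecules of the two sides, in electronic energy at ωB97M-V/def2-TZVP//B3LYP-D3(BJ)/def2-SVP in the gas phase.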